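`[CH:5]#[N+:4][NH-:1].CC[C:3]#[C:2]C(=O)OC`

Are C5-C3 and N1-C2 the bonds to be made in `[CH:5]#[N+:4][NH-:1].CC[C:3]#[C:2]C(=O)OC>>CC[c:3]1[cH:5][n:4][nH:1][c:2]1C(=O)OC`, and does any bond have to break outright?

As drawn, from left to right, this step is a 1,3-dipolar cycloaddition of a nitrile imine to an alkyne.

Both bonds are new on the product side, and neither stands on the left. The drawing breaks no bond outright: C5-N4 and C3-C2 are triple bonds on the left, and each stays between its two atoms as a ring bond on the right.

What are the two molecules on the left? The nitrile imine `[CH:5]#[N+:4][NH-:1]` is an open chain of three heavy atoms. C5 carries one hydrogen and a triple bond to N4, N4 carries the formal positive charge, and N1 carries one hydrogen and the formal negative charge. The alkyne `CC[C:3]#[C:2]C(=O)OC` is an open-chain methyl ester, with C3 and C2 as its two triply bonded carbons.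

What stands on the right? The product `CC[c:3]1[cH:5][n:4][nH:1][c:2]1C(=O)OC` is one neutral molecule with a ring of five atoms, running N1, C2, C3, C5, N4 and back to N1.

What sits at the reacting atoms? C3 bears the ethyl group, and C2 bears the methyl ester group through its carbonyl carbon. C5 and N1 each bear one hydrogen, and N4 bears no substituent. The new bond C5-C3 joins the carbon bearing hydrogen to the carbon bearing the ethyl group, and the new bond N1-C2 joins the nitrogen bearing hydrogen to the carbon bearing the ester.

Both levels are run on one set of geometries, from B3LYP-D3(BJ)/def2-SVP; the energies are electronic, in the gas phase; each reaction energy is taken between the separate, relaxed molecules of the two sides. The reaction energy of this step is -111.9 kcal/mol at M06-2X/def2-TZVP, -115.3 kcal/mol at ωB97M-V/def2-TZVP: a shift of -3.4 kcal/mol. Over 384 counted steps of this class, the median shift is -4.0 kcal/mol and eight of ten fall between -5.1 kcal/mol and -3.1 kcal/mol; this step, one of those counted, lies inside that span. Given a further step of the class, the estimate of the reaction energy at ωB97M-V/def2-TZVP is the value at M06-2X/def2-TZVP less 4.0 kcal/mol, give or take 1.1 kcal/mol (how far the span above reaches from its median); the margin is on the shift between the two levels alone, not on how accurate either level is. On this step: -111.9 kcal/mol less 4.0 kcal/mol gives -115.9 kcal/mol, against -115.3 kcal/mol at ωB97M-V/def2-TZVP; 0.6 kcal/mol apart, inside the margin.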